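How high is the barrier of this step, and which number should I quote for it?

Let us begin with the drawing: `CC[CH2:10]/[C:3](F)=[CH:9]\[CH:4]=[CH:1]/[CH:2]=[CH2:11]>>CC\[CH:10]=[C:3](F)/[CH:9]=[CH:4]\[CH:1]=[CH:2]/[CH3:11]`. C10 carries an ethyl group and the hydrogen H10, and its neighbour C3 carries the fluorine. At the far end of the chain sits C11, a plain methylene end joined to C2. Between C3 and C11 lie C9, C4, C1 and C2, and the reactant has its double bonds at C3-C9, C4-C1 and C2-C11.

Now follow the changes. H10-C10 breaks and H10-C11 forms. C10-C3, C9-C4 and C1-C2 each rise to a double bond. C3-C9, C4-C1 and C2-C11 each drop to a single bond.

As drawn, from left to right, this step is a [1,7]-sigmatropic hydrogen shift.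

What might one predict from the structures alone? The forecaster reasoned that the all-cis double bonds would already bring C10 and C11 close. It expected a barrier typical of a concerted transfer through a twisted cyclic transition state. For the energy of the step, the forecaster argued that a terminal double bond would give way to an internal one with more substituents. A secondary carbon-hydrogen bond should likewise give way to a primary one, and both exchanges should favour the product. The forecaster expected the ethyl group and the fluorine on neighbouring carbons to take back part of that gain. It concluded that the step would run downhill.

Now for your number. This saddle point can be quoted as several numbers, all correct. For this step, the level is ωB97M-V/def2-TZVP//B3LYP-D3(BJ)/def2-SVP in the gas phase and the energies are given in electronic energy, unless something else is named; a barrier is counted from the reactant at its lowest located minimum. The calculation gives a 29.9 kcal/mol barrier in electronic energy above the reactant at its lowest located minimum at ωB97M-V/def2-TZVP//B3LYP-D3(BJ)/def2-SVP in the gas phase.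

The blind forecast of 25.0 kcal/mol for the barrier in electronic energy above the reactant at its lowest located minimum at ωB97M-V/def2-TZVP//B3LYP-D3(BJ)/def2-SVP in the gas phase came out 4.9 kcal/mol too low.

Next, keep the geometries and exchange the method: the barrier in electronic energy above the reactant at its lowest located minimum in the gas phase, always with the saddle point and the minima on both sides as optimised at B3LYP-D3(BJ)/def2-SVP, comes to 23.9 kcal/mol at B3LYP-D3(BJ)/def2-SVP, 25.7 kcal/mol at B3LYP-D3(BJ)/def2-TZVP, 27.6 kcal/mol at M06-2X/6-31G(d), 23.6 kcal/mol at PBE0-D3(BJ)/def2-TZVP and 29.9 kcal/mol at ωB97M-V/def2-TZVP. Each comparison now starts from the level of the geometries themselves. Take the first neighbour: in electronic energy in the gas phase, the change from B3LYP-D3(BJ)/def2-SVP to B3LYP-D3(BJ)/def2-TZVP//B3LYP-D3(BJ)/def2-SVP raises the barrier, counted from the reactant at its lowest located minimum, by 1.8 kcal/mol. The second one runs like this: in electronic energy in the gas phase, the change from B3LYP-D3(BJ)/def2-SVP to M06-2X/6-31G(d)//B3LYP-D3(BJ)/def2-SVP raises the barrier, counted from the reactant at its lowest located minimum, by 3.7 kcal/mol. For the third, in electronic energy in the gas phase, the change from B3LYP-D3(BJ)/def2-SVP to PBE0-D3(BJ)/def2-TZVP//B3LYP-D3(BJ)/def2-SVP moves the barrier, counted from the reactant at its lowest located minimum, by 0.3 kcal/mol, which counts as about the same.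

Finally, where does the step lead? The step has a reaction energy in electronic energy between the minima at the two ends of the path at ωB97M-V/def2-TZVP//B3LYP-D3(BJ)/def2-SVP in the gas phase that comes to -4.0 kcal/mol. It also has a reaction energy in electronic energy between the minima at the two ends of the path at B3LYP-D3(BJ)/def2-SVP in the gas phase that comes to -2.9 kcal/mol. The calculation adds a reaction energy in electronic energy between the separate, relaxed molecules of the two sides at ωB97M-V/def2-TZVP//B3LYP-D3(BJ)/def2-SVP in the gas phase that comes to 2.3 kcal/mol.

The blind forecast of -5.0 kcal/mol for the reaction energy in electronic energy between the separate, relaxed molecules of the two sides at ωB97M-V/def2-TZVP//B3LYP-D3(BJ)/def2-SVP in the gas phase came out 7.3 kcal/mol too low.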